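What does this bicyclic compound lose, and how high is the barrier of that step? Start with the reaction as drawn: `C1CC1[C@@H]1C[C@H:2]2[CH:1]=[CH:7][C@@H:3]1[N:9]=[N:6]2>>C1CC1[C@@H]1C[CH:2]=[CH:1][CH:7]=[CH:3]1.[N:6]#[N:9]`. The reacting carbons C2 and C3 are the two bridgeheads, and each bears one hydrogen. C3 is bonded to the ring carbon that carries the cyclopropyl group, and C2 is bonded to a methylene carbon. As drawn, from left to right, this step is a retro-Diels-Alder loss of dinitrogen from the bicyclic adduct of an azine and an alkene. Three bridges of two atoms each join C2 and C3 in the reactant: N6 and N9, linked by a double bond; C1 and C7, linked by a double bond; and the methylene carbon with the cyclopropyl-bearing carbon, linked by a single bond. C2-N6 breaks and N9-C3 breaks, and that releases N6 and N9 as dinitrogen, where N6-N9 rises to a triple bond. The product ring is a cyclohexadiene of six carbons: C2-C1 rises to a double bond, C3-C7 rises to a double bond, and C7-C1 drops to a single bond. C2 and C3 are now alkene carbons, each bearing one hydrogen. Gas phase, electronic energies, barriers from the reactant at its lowest located minimum; the geometries come from B3LYP-D3(BJ)/def2-SVP. The barrier of this step: 9.1 kcal/mol at M06-2X/def2-TZVP; 10.3 kcal/mol at ωB97M-V/def2-TZVP; the move, +1.2 kcal/mol. Over 376 steps of the class, computed alike, that change has a median of +1.3 kcal/mol; its middle eight tenths run from +1.2 kcal/mol to +1.5 kcal/mol: this step lies at the lower edge of that span. The barrier at M06-2X/def2-TZVP with the class's median added came within 0.2 kcal/mol of the barrier at ωB97M-V/def2-TZVP in eight of ten or more of these steps: allow for as much on a next step of the class. Left as it stands, this step's 9.1 kcal/mol at M06-2X/def2-TZVP lies 1.2 kcal/mol from its barrier at ωB97M-V/def2-TZVP; the class's median added gives a sum of 10.4 kcal/mol, 0.1 kcal/mol away: within the allowance. This step is one of the 376 steps counted.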